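Fluoro member: `O=[C:7]=[CH:2]F.FC[CH:6]=[O:4]>>O=[C:7]1[C@H:2](F)[C@H:6](CF)[O:4]1`. Chloro member: `O=[C:7]=[CH:2]Cl.FC[CH:6]=[O:4]>>O=[C:7]1[C@@H:2](Cl)[C@@H:6](CF)[O:4]1`.

Taken from left to right as drawn, the one reaction is a [2+2] cycloaddition of a ketene with a carbonyl compound to a beta-lactone and so is the other.

One swap between the two: a fluorine on C2 in the fluoro member, a chlorine on C2 in the chloro member. Left-hand side, both members: two separate molecules. One is the ketene, with C2 double-bonded to C7 and C7 double-bonded to its own oxygen; the other is the aldehyde, with C6 double-bonded to O4 and a fluoromethyl group on C6, identical in both members. Right-hand side: one molecule with a four-membered ring. Bond changes, the same in both members: C2-C6 forms and C7-O4 forms, which closes the ring through C2, C7, O4 and C6. C2-C7 drops to a single bond, and C6-O4 drops to a single bond. The swapped halogen sits on C2 on each side, directly on an atom whose bonds change.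

The level B3LYP-D3(BJ)/def2-SVP and the gas phase are common to the four reaction energies; lower means more negative or less positive, and a lower member is named only where the two differ by more than 1.0 kcal/mol; for both members the reaction energy is taken between the separate, relaxed molecules of the two sides, right-hand side less left-hand side; the same structures, optimised at B3LYP-D3(BJ)/def2-SVP, are used for both kinds of energy, and the harmonic frequencies come from that level; each free energy is that of ideal gases at 1 atm and 298.15 K; two molecules end as one in both reactions: translation and rotation are given up for vibration, a loss of entropy that the free energy counts and the electronic energy does not.

In electronic energy the fluoro member shows a reaction energy of -45.8 kcal/mol, the chloro member one of -38.6 kcal/mol, so that the fluoro member lies 7.2 kcal/mol lower.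

Taken in free energy, the reaction energy is -27.0 kcal/mol in the fluoro member's case and -20.1 kcal/mol in the chloro member's; the fluoro member's reaction energy is the lower of the two, by 6.9 kcal/mol.

Run the chloro member's reaction forwards and the fluoro member's backwards, on paper: the energy of that exchange is the chloro member's reaction energy less the fluoro member's.

The fluoro member's reaction energy shifts by +18.8 kcal/mol between electronic energy and free energy; the chloro member's shifts by +18.5 kcal/mol; the difference was +7.2 kcal/mol and becomes +6.9 kcal/mol: a change of 0.3 kcal/mol.

From 357 reactions of this class 461 pairs were formed and counted: signs aside, the median is 18.1 kcal/mol for a reaction energy's shift and 0.3 kcal/mol for a difference's change, and 0.7 kcal/mol bounds the change in eight pairs out of ten; ranking is possible in electronic energy for 393 pairs: in free energy the ranking comes out the same in 378, opposite in none, too close to call in 15; that count includes this pair.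

On a further pair from this class, take the difference as it stands in electronic energy and use that value in free energy: eight pairs out of ten stay within 0.7 kcal/mol; of the 393 ranked pairs the ranking survives in 378; one reaction energy alone shifts by 18.1 kcal/mol in the median, at least double the 0.3 kcal/mol of a difference; whether the harmonic treatment is right in itself, these counts do not say.

For this pair the rule is off by 0.3 kcal/mol, a miss within the 0.7 kcal/mol that covers eight pairs in ten; the ranking is the same both times: the fluoro member lies lower in electronic energy and in free energy.

How often such an estimate holds was counted on some computed cases of the class; for further cases it may hold less often.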